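What sits on the reacting atoms, as you read them off the drawing? In the enolate `C/[CH:3]=[C:8](/[O:6][B:4](C)C)C(F)(F)F`, C8 carries the trifluoromethyl group and O6, and O6 is bonded to B4, which bears two methyl groups; C3, at the other end of the double bond to C8, carries a methyl group and a hydrogen. In the aldehyde `C[CH:7]=[O:1]`, acetaldehyde, C7 carries a methyl group and a hydrogen and is double-bonded to O1. You can follow the labels through the whole step in `C/[CH:3]=[C:8](\C(F)(F)F)[O:6][B:4](C)C.C[CH:7]=[O:1]>>C[C@H:3]([C:8](C(F)(F)F)=[O:6])[C@H:7](C)[O:1][B:4](C)C`. As drawn, from left to right, this step is an aldol addition of a boron enolate to an aldehyde over a ring of six in which boron passes from the enolate's oxygen to the aldehyde's.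

And the product side? It holds one molecule, `C[B:4](C)[O:1][C@@H:7](C)[C@H:3](C)[C:8](=[O:6])C(F)(F)F`, a ketone with a boron-bound oxygen on the carbon chain. Which bonds are new? C3-C7 forms between the two carbons, and B4-O1 forms between boron and the aldehyde's oxygen. Which bond is gone? O6-B4 breaks. C8-O6 rises to a double bond, while C3-C8 and O1-C7 each drop to a single bond. What do you find at the former reacting carbons? C3 is a drawn stereocentre bearing a methyl group, a hydrogen, C7 and C8; C7 is a drawn stereocentre bearing a methyl group, a hydrogen, C3 and O1.

A reaction energy is the difference between the separate, relaxed molecules of the two sides; one set of geometries, optimised at B3LYP-D3(BJ)/def2-SVP, serves both levels; electronic energies in the gas phase are used throughout. From M06-2X/def2-TZVP to ωB97M-V/def2-TZVP this step's reaction energy goes from -25.5 kcal/mol to -26.7 kcal/mol: the reaction energy shifts by -1.2 kcal/mol. In this class, with 54 steps counted, shifts run from -1.0 kcal/mol to -0.2 kcal/mol in eight cases of ten, with a median of -0.7 kcal/mol; among those counted, this step lies under that span. With a further step of this class in hand, the estimate of the reaction energy at ωB97M-V/def2-TZVP is the value at M06-2X/def2-TZVP less 0.7 kcal/mol, allowing 0.5 kcal/mol (how far that span reaches from its median); what the margin covers is the shift's spread among the counted steps, not the error of either level. Applied to this step, the rule turns -25.5 kcal/mol into -26.2 kcal/mol (less 0.7 kcal/mol), against -26.7 kcal/mol at ωB97M-V/def2-TZVP; the difference, 0.5 kcal/mol, is inside the margin; since the margin is the span's longer side, a step beyond the end nearer the median can still lie inside it.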